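How high is the barrier for the loss of dinitrogen from `N#Cc1cccc(-[c:9]2[n:6][n:2][n:7](-c3ccccc3)[n:5]2)c1`, and which numbers can that word stand for?

The reactant is a five-membered ring of one carbon and four nitrogen atoms. C9 carries a phenyl ring with a cyano group in the meta position, and N7 carries a plain phenyl group. N5 stands between C9 and N7 and bears no group, while N6 and N2 form the other link between them. C9-N6 and N7-N2 break, N6 and N2 leave as `N#N`, and the remaining chain is `N#Cc1cccc([C:9]#[N+:5][N-:7]c2ccccc2)c1`, drawn with a positive charge on N5 and a negative charge on N7.

From the structures one would expect the reverse of a dipolar cycloaddition. The forecaster reasoned that the ring would lose its delocalisation at the transition state before the new triple bond had its full strength. It reasoned that the phenyl group on N7 and the aryl group on C9 should each ease the climb somewhat. The cyano group was expected to have a small effect. The forecaster argued that dinitrogen would be a very stable product but that the charge-separated dipole and the lost ring would cost more. It concluded that the balance should be uphill in electronic energy.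

The answer needs a convention for its energies. Unless something else is named, an energy here is an electronic energy at ωB97M-V/def2-TZVP on geometries from B3LYP-D3(BJ)/def2-SVP in the gas phase, and a barrier is counted from the reactant at its lowest located minimum. The calculation finds a 48.6 kcal/mol barrier in electronic energy above the reactant at its lowest located minimum at ωB97M-V/def2-TZVP//B3LYP-D3(BJ)/def2-SVP in the gas phase. On the height of this climb, the blind forecast of 42.0 kcal/mol for the barrier in electronic energy above the reactant at its lowest located minimum at ωB97M-V/def2-TZVP//B3LYP-D3(BJ)/def2-SVP in the gas phase lies 6.6 kcal/mol under the calculated value.

The other kinds of energy belong to the same saddle point. Zero-point energy comes first, with a 44.8 kcal/mol barrier in electronic energy with zero-point energy above the reactant at its lowest located minimum at ωB97M-V/def2-TZVP//B3LYP-D3(BJ)/def2-SVP in the gas phase. Enthalpy is next, and going from electronic energy to enthalpy at B3LYP-D3(BJ)/def2-SVP in the gas phase lowers the barrier, counted from the reactant at its lowest located minimum, by 3.0 kcal/mol. Free energy then brings a 43.5 kcal/mol barrier in free energy (harmonic, 1 atm) above the reactant at its lowest located minimum at ωB97M-V/def2-TZVP//B3LYP-D3(BJ)/def2-SVP in the gas phase. A separate treatment of the low modes gives a 44.0 kcal/mol barrier in free energy (low modes after Grimme, 1 atm) above the reactant at its lowest located minimum at ωB97M-V/def2-TZVP//B3LYP-D3(BJ)/def2-SVP in the gas phase.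

The standard state of a free energy for dissolved species is the reference concentration, unit molarity, at which each species is taken to be present. On that standard state the answer is a 43.5 kcal/mol barrier in free energy (harmonic, 1 M) above the reactant at its lowest located minimum at ωB97M-V/def2-TZVP//B3LYP-D3(BJ)/def2-SVP in the gas phase, and with the Grimme treatment it is a 44.0 kcal/mol barrier in free energy (low modes after Grimme, 1 M) above the reactant at its lowest located minimum at ωB97M-V/def2-TZVP//B3LYP-D3(BJ)/def2-SVP in the gas phase.

One molecule enters this step, and the count begins at that molecule. The end of the path offers a starting point of its own, which carries a 48.6 kcal/mol barrier in electronic energy above the minimum at the reactant end of the path at ωB97M-V/def2-TZVP//B3LYP-D3(BJ)/def2-SVP in the gas phase.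

The far side of the path remains. Between the tetrazole and its two products the calculation has a reaction energy of 25.0 kcal/mol in electronic energy between the separate, relaxed molecules of the two sides at ωB97M-V/def2-TZVP//B3LYP-D3(BJ)/def2-SVP in the gas phase. The blind forecast of 18.0 kcal/mol for the reaction energy in electronic energy between the separate, relaxed molecules of the two sides at ωB97M-V/def2-TZVP//B3LYP-D3(BJ)/def2-SVP in the gas phase lies 7.0 kcal/mol under the calculated value.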